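In `C=[C:1]=[CH:5][CH:8](N)O` the carbon C8 carries an amino group, a hydroxy group and the hydrogen H8, and it is bonded to C5, a carbon bearing one hydrogen. C5 is doubly bonded to C1, the central carbon of an allene unit, whose other double bond runs to an unlabelled terminal methylene group. The partner `[NH:2]=[CH2:3]` is methanimine: C3 is a methylene carbon, N2 bears one hydrogen, and a double bond joins the two. Both molecules are open-chain and uncharged. The step as drawn is `[NH:2]=[CH2:3].C=[C:1]=[CH:5][CH:8](N)O>>C=[C:1](/[CH:5]=[C:8](/N)O)[CH2:3][NH2:2]`. What is called its class here: steps of two public data sets, computed anew, whose bonds form, break and change in order between the same elements and in the same pattern as this one's.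

Two bonds form in this step and one breaks. The new carbon-carbon bond, C3-C1, joins the methylene carbon of the imine to the central carbon of the allene unit. H8 passes from carbon to nitrogen in the same step: C8-H8 breaks and N2-H8 forms. C3-N2 drops to a single bond, C1-C5 drops to a single bond, and C8-C5 rises to a double bond. At the transition state, C1, C5, C8, H8, N2 and C3 form a ring of six reacting atoms. The unlabelled terminal methylene group keeps its double bond to C1, and the amino and hydroxy groups stay on C8. The product `C=[C:1](/[CH:5]=[C:8](/N)O)[CH2:3][NH2:2]` is open-chain. C1 now bears an aminomethyl arm, made up of C3 and an amino group at N2, while C8 is a doubly bonded carbon holding the amino and hydroxy groups. The single bond C1-C5 separates the two carbon-carbon double bonds of the product.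

Geometries from B3LYP-D3(BJ)/def2-SVP; on them electronic energies in the gas phase, barriers from the separated molecules. 30.9 kcal/mol at B3LYP/def2-SVP, 24.7 kcal/mol at B3LYP-D3(BJ)/def2-SVP: this step's barrier moves by -6.2 kcal/mol between the two. Of its class 52 steps are computed alike: for them that move has a median of -6.9 kcal/mol, and eight of ten lie between -8.7 kcal/mol and -5.7 kcal/mol: this step lies inside that span. What to allow for on a next step of this class computed alike: 1.8 kcal/mol around the barrier at B3LYP/def2-SVP with the class's median added, as in eight of ten or more of these steps. This step's own sum, 24.0 kcal/mol, misses its barrier at B3LYP-D3(BJ)/def2-SVP by 0.7 kcal/mol: within the allowance; taken as it is, the barrier at B3LYP/def2-SVP misses that at B3LYP-D3(BJ)/def2-SVP by 6.2 kcal/mol; this step is itself among the 52 steps counted.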